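The ring of atoms in which the bonds change belongs to the saddle point of this step, and the drawn reaction labels its non-hydrogen members: `C[CH:1](C)C.N[NH:5][CH:7]=O>>C[C:1](C)(C)[CH:7]=O.N[NH2:5]`.

The steps of one class all share one pattern of changing bonds between the same elements; in this step a carbon-carbon bond forms, a hydrogen-nitrogen bond forms, a carbon-hydrogen bond breaks and a carbon-nitrogen bond breaks; the members are steps that start from two molecules, taken from a public data set and computed anew. The class takes in which changing bonds share an atom and leaves out all else in a structure; in size the members go up to 10 non-hydrogen atoms.

Which molecules meet? One is isobutane, `C[CH:1](C)C`. Its central carbon C1 bears three methyl groups and the hydrogen H1. The other is formylhydrazine, `N[NH:5][CH:7]=O`. There N5 bears an amino group, one hydrogen of its own and the carbon C7, and C7 bears a hydrogen and a doubly bound oxygen.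

Which atoms make up the ring? At the saddle point the reacting atoms C1, H1, N5 and C7 form a ring of four atoms.

Which bonds change within it? The C1-H1 bond breaks and the H1-N5 bond forms, and H1 thereby changes its partner from carbon to nitrogen. The N5-C7 bond breaks and the C1-C7 bond forms, and the formyl carbon C7 thereby changes its partner from nitrogen to carbon.

What is new on the product side? The new C1-C7 bond gives pivalaldehyde, `C[C:1](C)(C)[CH:7]=O`, where C1 now bears three methyl groups and the formyl carbon C7. The new H1-N5 bond gives hydrazine, `N[NH2:5]`, where N5 now bears two hydrogens and the amino group.

Measured from the separated molecules, the two barriers share one level, B3LYP-D3(BJ)/def2-SVP, which also gave geometries and harmonic frequencies; each gas counts as ideal, 1 atm, 298.15 K; in this class two molecules meet at the saddle point. The Gibbs free energy of activation is the electronic barrier plus the changes in zero-point energy and thermal enthalpy, plus the entropy term, which is minus the temperature times the change in entropy. In free energy the barrier of this step reads 85.0 kcal/mol, in electronic energy 75.4 kcal/mol: they differ by the correction, +9.6 kcal/mol. The entropy term alone comes to +12.2 kcal/mol: at the saddle point two molecules move as one unit, and free motion has turned into vibration. 130 steps of the class are counted: their median correction is +9.7 kcal/mol, and four of five run from +8.3 kcal/mol to +11.2 kcal/mol; this step's correction lies inside that range. On a further step of the class add 9.7 kcal/mol to the electronic barrier and keep a margin of 1.5 kcal/mol: that held in at least four of five counted steps. This step's own sum, 85.1 kcal/mol, misses the computed 85.0 kcal/mol by 0.1 kcal/mol: inside the margin.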